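Vinyl member: `C=C/[CH:6]=[N+:5](/C)[O-:2].C1CC1[C:9]#[CH:4]>>C=C[C@H:6]1[N:5](C)[O:2][C:9](C2CC2)=[CH:4]1`

Acetyl member: `CC(=O)/[CH:6]=[N+:5](/C)[O-:2].C1CC1[C:9]#[CH:4]>>CC(=O)[C@@H:6]1[N:5](C)[O:2][C:9](C2CC2)=[CH:4]1`

One class holds both reactions shown: taken from left to right as drawn, either one is a 1,3-dipolar cycloaddition of a nitrone to an alkyne.

Same in both: the vinyl member and the acetyl member take one and the same alkyne, a terminal one with a cyclopropyl ring on C9 and a hydrogen on C4. Both also take a nitrone with the same core: C6 double-bonded to N5, and N5 carrying a methyl group and O2, with a formal positive charge on N5 and a formal negative charge on O2. Each left-hand side is two separate molecules. Each right-hand side is one molecule with a five-membered ring made up of C6, N5, O2, C9 and C4. Two bonds are on the right and missing on the left: C6-C4 forms and O2-C9 forms. C6-N5 drops to a single bond, C4-C9 drops to a double bond, and the formal charges on N5 and O2 are gone. The one change from member to member is the group on C6: vinyl in the vinyl member, acetyl in the acetyl member. Note where it sits: directly on C6, an atom whose bonds change, on both sides of each reaction. On the right, C6 is a ring atom bonded to N5 and C4, and it still carries that group.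

A difference of 1.0 kcal/mol or less is too close to call; above that, the lower reaction energy is the more negative or less positive one; a reaction energy is, for both members, the difference between the separate, relaxed molecules of the two sides, left-hand side subtracted from right-hand side; only the medium changes; the reaction energies stay electronic and at B3LYP-D3(BJ)/def2-SVP; in the solvent model no structure is relaxed again: reactants and products stand as optimised in the gas phase.

In the gas phase the reaction energy of the vinyl member is -42.8 kcal/mol and that of the acetyl member -47.7 kcal/mol: the acetyl member is lower in reaction energy by 4.9 kcal/mol.

The vinyl member has a reaction energy of -39.9 kcal/mol in a conductor-like polarizable continuum model of toluene, the acetyl member one of -45.1 kcal/mol; the two differ by 5.2 kcal/mol, with the acetyl member the lower.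

The acetyl member's reaction energy less the vinyl member's equals the energy of an exchange on paper, in which the acetyl member's reaction runs forwards and the vinyl member's backwards.

On going from the gas phase to the conductor-like model of toluene the reaction energy of the vinyl member shifts by +2.9 kcal/mol, the one of the acetyl member by +2.6 kcal/mol; the difference reads -4.9 kcal/mol in the gas phase and -5.2 kcal/mol in the conductor-like model of toluene and so changes by 0.3 kcal/mol.

From 461 reactions of this class 482 pairs were formed and counted: signs aside, the median is 2.9 kcal/mol for a reaction energy's shift and 0.2 kcal/mol for a difference's change, and 0.5 kcal/mol bounds the change in eight pairs out of ten; of 315 pairs with a lower member in the gas phase, that member is still the lower in the conductor-like model of toluene in 299, the other one in none, and the call is too close in 16; this pair was itself counted for the class.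

If a further pair from the class is to be judged, the difference in the gas phase is kept as the estimate in the conductor-like model of toluene, with 0.5 kcal/mol either way covering eight cases out of ten; the lower member stays the lower in 299 of 315 pairs that can be ranked; one reaction energy alone shifts by 2.9 kcal/mol in the median, at least double the 0.2 kcal/mol of a difference; the accuracy of the continuum model is not what these counts test.

Held against that rule, this pair's difference changes by 0.3 kcal/mol, within the rule's 0.5 kcal/mol; the ranking is the same both times: the acetyl member lies lower in the gas phase and in the conductor-like model of toluene.

How often such an estimate holds was counted on some computed cases of the class; for further cases it may hold less often.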